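The step as drawn is `C[C:9]#[N+:8][S-:1].FC(F)(F)/[N:5]=[CH:2]/c1ccccc1>>C[C:9]1=[N:8][S:1][N:5](C(F)(F)F)[C@H:2]1c1ccccc1`. Two molecules stand on the left. In `C[C:9]#[N+:8][S-:1]`, C9 carries a methyl group and is joined to N8, which bears the formal positive charge, and N8 is joined to S1, which bears the formal negative charge. In `FC(F)(F)/[N:5]=[CH:2]/c1ccccc1`, C2 carries a hydrogen and a phenyl ring, and N5 carries a trifluoromethyl group.

Which bonds must change? Two bonds form: C9-C2 and S1-N5. C2-N5 drops to a single bond. C9-N8 is drawn triple on the left and double on the right. The product holds one five-membered ring, and the methyl group, the phenyl ring and the trifluoromethyl group all stay on it as substituents. As drawn, from left to right, this step is a 1,3-dipolar cycloaddition of a nitrile sulfide to an imine. This way round is computed here as a rival to the other one; whether partners of these two kinds take it in an experiment is not said here.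

The drawing leaves several things open. How high is the climb to the saddle point of this step? From which point is that climb counted? How does the number move with the method and with a surrounding medium? And where does the step end?

The height comes first, and it needs a convention. What follows is electronic energy at ωB97M-V/def2-TZVP on geometries from B3LYP-D3(BJ)/def2-SVP in the gas phase wherever nothing else is named, with each barrier counted from the separated molecules. The saddle point of this step has a barrier of 13.0 kcal/mol in electronic energy above the separated molecules at ωB97M-V/def2-TZVP//B3LYP-D3(BJ)/def2-SVP in the gas phase.

Is there a second starting point on the path? The same saddle point has a barrier of 20.0 kcal/mol in electronic energy above the complex of the two partners at ωB97M-V/def2-TZVP//B3LYP-D3(BJ)/def2-SVP in the gas phase.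

How far apart do the two zeros lie? Counted from the complex of the two partners the barrier in electronic energy at B3LYP-D3(BJ)/def2-SVP in the gas phase is 9.5 kcal/mol higher than counted from the separated molecules. One caution: in a basis of this size each partner borrows the other's basis functions once the two are close, which lowers the complex and the transition state by a few kcal/mol against the separated molecules (basis-set superposition).

The method is the next thing to vary, with the structures kept as they are. What does each method give? On the geometries optimised at B3LYP-D3(BJ)/def2-SVP, the saddle point's and those of the minima on both sides, the barrier in electronic energy above the separated molecules in the gas phase comes to 8.7 kcal/mol at B3LYP-D3(BJ)/def2-SVP, 12.0 kcal/mol at B3LYP-D3(BJ)/def2-TZVP, 13.2 kcal/mol at M06-2X/6-311+G(d,p), 13.4 kcal/mol at M06-2X/6-31G(d) and 13.0 kcal/mol at ωB97M-V/def2-TZVP.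

How large is each shift against the method that produced the geometries? Set against B3LYP-D3(BJ)/def2-SVP, B3LYP-D3(BJ)/def2-TZVP//B3LYP-D3(BJ)/def2-SVP raises the barrier, counted from the separated molecules, by 3.3 kcal/mol, both in electronic energy in the gas phase. Likewise, set against B3LYP-D3(BJ)/def2-SVP, M06-2X/6-311+G(d,p)//B3LYP-D3(BJ)/def2-SVP raises the barrier, counted from the separated molecules, by 4.5 kcal/mol, both in electronic energy in the gas phase. In the same way, set against B3LYP-D3(BJ)/def2-SVP, M06-2X/6-31G(d)//B3LYP-D3(BJ)/def2-SVP raises the barrier, counted from the separated molecules, by 4.7 kcal/mol, both in electronic energy in the gas phase.

What happens once a surrounding medium enters the calculation? Two media appear, each with two continuum models. Going from the gas phase to a conductor-like polarizable continuum model of acetonitrile at B3LYP-D3(BJ)/def2-SVP, in electronic energy, raises the barrier, counted from the separated molecules, by 4.4 kcal/mol. Beside it, going from the gas phase to the SMD (solvation model based on density) continuum model of acetonitrile at B3LYP-D3(BJ)/def2-SVP, in electronic energy, raises the barrier, counted from the separated molecules, by 4.8 kcal/mol. Turning to the second medium, going from the gas phase to a conductor-like polarizable continuum model of toluene at B3LYP-D3(BJ)/def2-SVP, in electronic energy, raises the barrier, counted from the separated molecules, by 2.3 kcal/mol. Beside that, going from the gas phase to the SMD (solvation model based on density) continuum model of toluene at B3LYP-D3(BJ)/def2-SVP, in electronic energy, raises the barrier, counted from the separated molecules, by 3.7 kcal/mol.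

That leaves the end of the step, the closed ring. The step has a -13.5 kcal/mol reaction energy in electronic energy between the minima at the two ends of the path at B3LYP-D3(BJ)/def2-SVP in the gas phase. The path has a -25.2 kcal/mol reaction energy in electronic energy between the minima at the two ends of the path at ωB97M-V/def2-TZVP//B3LYP-D3(BJ)/def2-SVP in the gas phase.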